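Groups at the reacting atoms, as drawn in `COC[CH2:3][OH:9].C[N:8]=[CH2:4]>>COC[CH:3]=[O:9].C[NH:8][CH3:4]`: C3 carries O9 with H9 on it, H3, one further hydrogen and a methylene group bearing a methoxy group, while N8 carries a methyl group and is double-bonded to C4, a methylene end.

As drawn, from left to right, this step is an uncatalysed transfer of two hydrogens from an alcohol to an imine.

The left side holds the alcohol `COC[CH2:3][OH:9]` and the imine `[CH2:4]=[N:8]C`. The right side holds the aldehyde `COC[CH:3]=[O:9]`, with C3 as its carbonyl carbon, and the amine `C[NH:8][CH3:4]`, dimethylamine, with C4 as a methyl group on N8. H9 passes from O9 to N8: O9-H9 breaks and H9-N8 forms. H3 passes from C3 to C4: H3-C3 breaks and H3-C4 forms. C3-O9 rises to a double bond, and C4-N8 drops to a single bond. In the aldehyde, C3 bears one hydrogen, O9 and the methylene group; in the amine, N8 bears the former H9, C4 and the other methyl group.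

Both levels are run on one set of geometries, from B3LYP-D3(BJ)/def2-SVP; by reaction energy is meant the difference between the separate, relaxed molecules of the two sides; electronic energies in the gas phase are used throughout. From M06-2X/def2-TZVP to ωB97M-V/def2-TZVP this step's reaction energy goes from -1.9 kcal/mol to -3.1 kcal/mol: the reaction energy shifts by -1.2 kcal/mol. Among the 188 steps counted for this class, the median shift is -1.2 kcal/mol, with eight of ten between -1.6 kcal/mol and -0.9 kcal/mol; this step is among those counted and lies inside that span. For a further step in this class, take 1.2 kcal/mol off the value at M06-2X/def2-TZVP, and the result estimates that step's reaction energy at ωB97M-V/def2-TZVP; 0.4 kcal/mol is the margin, that span's farthest reach from its median; the margin is on the shift between the two levels alone, not on how accurate either level is. On this step -1.9 kcal/mol less 1.2 kcal/mol gives -3.1 kcal/mol, which is the value computed at ωB97M-V/def2-TZVP to the tenth; if the 1.2 kcal/mol is left out, the gap comes to 1.2 kcal/mol.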